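Notes to self, this step as drawn: `C1CC1[N+:7](=[CH2:6])[O-:5].C/[CH:2]=[CH:4]/C=O>>C[C@H:2]1[O:5][N:7](C2CC2)[CH2:6][C@@H:4]1C=O`.

Bonds to make: C6-C4 and O5-C2. Bonds to break outright: none. C6-N7 drops to a single bond, and C4-C2 drops to a single bond. N7-O5 is drawn single on both sides of the arrow, so the drawing says nothing about it.

Now the partners. The nitrone `[CH2:6]=[N+:7]([O-:5])C1CC1` has its three reacting atoms in a row: C6, the methylene end, then N7, then O5. N7 holds the formal plus charge and the cyclopropyl group, and O5 holds the formal minus charge. The other partner, `C/[CH:2]=[CH:4]/C=O`, has a carbon-carbon double bond, drawn trans, between C2 and C4. C2 carries the methyl group and C4 carries the formyl group.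

The pairing as drawn: the carbon end of the nitrone goes to C4, the carbon with the formyl group, and the oxygen end goes to C2, the carbon with the methyl group. Walk round the product `C[C@H:2]1[O:5][N:7](C2CC2)[CH2:6][C@@H:4]1C=O`: C2, O5, N7, C6, C4, back to C2. So O5 stands in the ring between C2 and N7, and the formyl group stands on the ring carbon next to C6. The methyl group stays on C2 and the cyclopropyl group stays on N7, now a neutral ring nitrogen: the product has no formal charges. C2 and C4 are stereocentres in the product as drawn, and C6 stays a methylene. The carbon-oxygen double bond of the formyl group and the cyclopropyl ring stay as drawn. C6-C4 and O5-C2 form in the same step. At the transition state the reacting atoms C2, C4, C6, N7 and O5 form a ring of five atoms, and the optimised structure is exo, with the formyl group s-trans to the reacting C4-C2 double bond.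

Energies are electronic, at B3LYP-D3(BJ)/def2-SVP; the barrier is counted from the complex of the two partners; each number in a solvent rests on single points at the gas-phase geometries and is set against the gas phase; 0.5 kcal/mol or less counts as about the same. The calculation finds a barrier of 14.4 kcal/mol in the gas phase. The conductor-like model lowers the barrier by 0.6 kcal/mol in acetonitrile and lowers it by 0.3 kcal/mol in toluene: the second counts as about the same as in the gas phase. SMD lowers the barrier by 1.1 kcal/mol in acetonitrile and lowers it by 0.5 kcal/mol in toluene: the second counts as about the same as in the gas phase. Which of the two continuum models is used, the conductor-like one or SMD, moves the barrier by no more than 0.5 kcal/mol for either solvent. By charge is meant the IAO charge. The labelled atoms are C2 and C4 of the alkene and C6, N7 and O5 of the nitrone; at them C6-C4 and O5-C2 form, C6-N7 and C4-C2 drop to single bonds, and N7-O5 is drawn single on both sides. At the transition state the labelled atoms bear 0.29 e less charge, signs aside, than at the reactant end of the path. Take 100 steps computed alike whose labelled atoms bear over 0.10 e less charge, signs aside, at the transition state: acetonitrile in the conductor-like model lowers the barrier in 31 of them, leaves it about the same in 35 and raises it in 34; this step is among the 31 with the lower barrier; in SMD acetonitrile lowers this step's barrier.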